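What is the barrier of the step `CC[C:3]#[N+:4][CH-:1]/[C:7](C)=[N:6]/c1ccco1>>CC[c:3]1[n:4][cH:1][c:7](C)[n:6]1-c1ccco1`, and how does its value depend on the kind of energy, the level of theory and the medium?

C3-N6 is the one bond to be made, and no bond breaks outright. C3-N4, a triple bond in the reactant, drops to a double bond, C7-N6 drops to a single bond, and C1-C7 rises to a double bond. In the reactant N4 carries the positive formal charge and C1 the negative one; in the product both charges are gone. The product holds a five-membered ring with two nitrogen atoms. The ethyl group stays on C3, the methyl group on C7 and the furan ring on N6. As drawn, from left to right, this step is a ring closure of a C-imidoyl nitrile ylide to an imidazole. How high is the saddle point between these two minima, and which number deserves the name of barrier? How far does that number move from one kind of energy to the next, and from one level to the next?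

The level is ωB97M-V/def2-TZVP//B3LYP-D3(BJ)/def2-SVP in the gas phase, the energies are given in electronic energy and a barrier is counted from the minimum at the reactant end of the path, unless something else is named. The ring closure then faces a barrier of 0.4 kcal/mol above the minimum at the reactant end of the path, in electronic energy at ωB97M-V/def2-TZVP//B3LYP-D3(BJ)/def2-SVP in the gas phase.

The kinds of energy can now be taken in turn, starting from this bare electronic energy. Zero-point energy comes in next, with a barrier of 0.2 kcal/mol above the minimum at the reactant end of the path, in electronic energy with zero-point energy at ωB97M-V/def2-TZVP//B3LYP-D3(BJ)/def2-SVP in the gas phase. Enthalpy comes next, with a barrier of -0.3 kcal/mol above the minimum at the reactant end of the path, in enthalpy at ωB97M-V/def2-TZVP//B3LYP-D3(BJ)/def2-SVP in the gas phase.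

The free energy of activation is the gap in Gibbs free energy between the saddle point and the starting minimum, the quantity that enters a rate expression. The harmonic treatment gives a barrier of 1.3 kcal/mol above the minimum at the reactant end of the path, in free energy (harmonic, 1 atm) at ωB97M-V/def2-TZVP//B3LYP-D3(BJ)/def2-SVP in the gas phase. The treatment of the low modes is the next choice, and it brings a barrier of 0.9 kcal/mol above the minimum at the reactant end of the path, in free energy (low modes after Grimme, 1 atm) at ωB97M-V/def2-TZVP//B3LYP-D3(BJ)/def2-SVP in the gas phase. The standard state is the last choice, and the harmonic treatment then gives a barrier of 1.3 kcal/mol above the minimum at the reactant end of the path, in free energy (harmonic, 1 M) at ωB97M-V/def2-TZVP//B3LYP-D3(BJ)/def2-SVP in the gas phase.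

Now the geometries stay and the method varies. With the saddle point and the minima on both sides kept as optimised at B3LYP-D3(BJ)/def2-SVP, the barrier in electronic energy above the minimum at the reactant end of the path in the gas phase comes to 1.4 kcal/mol at B3LYP-D3(BJ)/def2-SVP, 1.6 kcal/mol at B3LYP-D3(BJ)/def2-TZVP, 0.9 kcal/mol at ωB97X-D/def2-SVP, 1.2 kcal/mol at ωB97X-D/def2-TZVP and 0.4 kcal/mol at ωB97M-V/def2-TZVP.

The medium comes last. Going from the gas phase to a conductor-like polarizable continuum model of acetonitrile at B3LYP-D3(BJ)/def2-SVP, in electronic energy, moves the barrier, counted from the minimum at the reactant end of the path, by 0.9 kcal/mol: the two values count as about the same. For the other solvent, going from the gas phase to a conductor-like polarizable continuum model of toluene at B3LYP-D3(BJ)/def2-SVP, in electronic energy, moves the barrier, counted from the minimum at the reactant end of the path, by 0.5 kcal/mol: the two values count as about the same.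

Where does the step lead? The ring closure has a reaction energy that comes to -60.8 kcal/mol between the minima at the two ends of the path, in electronic energy at ωB97M-V/def2-TZVP//B3LYP-D3(BJ)/def2-SVP in the gas phase.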